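On seeing `O=[CH:9][C:6]#[C:2]CO` beside `O=[C:9]=[C:6]=[CH:2]CO`, the forecaster thought of a hydrogen shift across three carbons. As drawn, H9 sits on the carbonyl carbon C9, C9 is joined to C6, and C6 carries the triple bond to C2, which bears the hydroxymethyl group. In the labelled reaction `O=[CH:9][C:6]#[C:2]CO>>O=[C:9]=[C:6]=[CH:2]CO` the C9-H9 bond breaks and the C2-H9 bond forms. In the product C9, C6 and C2 stand in a chain of double bonds that begins at the oxygen. The oxygen on C9 and the hydroxymethyl group on C2 are drawn the same on both sides.

What would the transition state look like? The forecaster pictured H9 bridging C9 and C2 over the central carbon C6, in an arrangement of four centres. It reasoned that the chain of three carbons would have to bend so that both ends could reach the hydrogen.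

How high would the climb be? The forecaster judged a shift of this kind to be electronically very unfavourable, so it expected a barrier above those of ordinary pericyclic processes. It reasoned that the bond of an aldehyde carbon to its hydrogen would be costly to break, and it thought that the carbonyl group would give a bridging hydrogen no real support.

Where on the path would the saddle point lie? The forecaster assumed that the cumulated product would lie above the aldehyde in energy. It concluded that the transition state should then look like the product, with H9 expected to stand closer to C2 than to C9. The hydroxymethyl group on C2 was thought to matter little for these distances.

Now the geometry of the calculation. The reacting atoms C9, C6, C2 and H9 form a ring of four atoms at the saddle point, and the path runs in one stage. The aldehyde begins with C9-H9 measuring 1.12 Å at the reactant end of the path. The saddle point shows lengths of 1.55 Å for C2-H9 and 1.29 Å for C9-H9 at the transition state. The cumulene ends with C2-H9 measuring 1.10 Å at the product end of the path.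

How far have the two bonds to H9 changed at that point? A word on terms: by bond order is meant the Wiberg bond order in the IAO basis, by charge the IAO charge, at B3LYP-D3(BJ)/def2-SVP. The calculation gives a bond order of 0.54 for C9-H9 at the transition state and a bond order of 0.22 for C2-H9. Counted as progress, C9-H9 stands at 41% of its change in bond order, and C2-H9 stands at 23% of its change in bond order. For the pair, the two forming and breaking bonds have made 32% of their change in bond order on average. The carbon chain shows a bond order of 1.05 for C6-C9 and a bond order of 1.86 for C2-C6.

What does the migrating hydrogen carry? The calculation gives H9 with a charge of 0.11 e at the reactant end of the path and then H9 with a charge of 0.05 e at the transition state.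

What does the passage cost? On the energies, what follows is electronic energy at ωB97M-V/def2-TZVP on geometries from B3LYP-D3(BJ)/def2-SVP in the gas phase wherever nothing else is named, with each barrier counted from the minimum at the reactant end of the path. The calculation gives a 76.0 kcal/mol barrier in electronic energy above the minimum at the reactant end of the path at ωB97M-V/def2-TZVP//B3LYP-D3(BJ)/def2-SVP in the gas phase. Between the two ends it gives a reaction energy of -2.2 kcal/mol in electronic energy between the minima at the two ends of the path at ωB97M-V/def2-TZVP//B3LYP-D3(BJ)/def2-SVP in the gas phase. The forecaster's assumption that the cumulated product would lie above the aldehyde does not hold at this level.

The verdicts come item by item. On the height of the climb: the blind forecast of 76.0 kcal/mol for the barrier in electronic energy above the minimum at the reactant end of the path at ωB97M-V/def2-TZVP//B3LYP-D3(BJ)/def2-SVP in the gas phase came out exactly right, which counts as a hit. On the place of the saddle point: the blind forecast that the transition state would be late does not hold: the saddle point is early. On the forming bond: the blind forecast of 1.35 Å for C2-H9 at the transition state came out 0.20 Å too short. On the breaking bond: the forecast of 1.50 Å for C9-H9 came out 0.21 Å too long.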